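Note to self, reading the groups off the drawing in `COC(=O)[C:9]#[N+:1][N-:6]C.[CH2:8]=[O:4]>>COC(=O)[C:9]1=[N:1][N:6](C)[CH2:8][O:4]1`: C9 carries a methyl ester group, N6 carries a methyl group, and C8 carries two hydrogens. The step drawn here, read from left to right, is a 1,3-dipolar cycloaddition of a nitrile imine to a carbonyl group.

The left-hand molecule is an open chain, with C9 triply bonded to N1 and N1 singly bonded to N6, a formal plus charge on N1 and a formal minus charge on N6. Its partner is formaldehyde, with O4 doubly bonded to C8 and no formal charges. The right-hand side is one neutral molecule, a five-membered ring running C9, N1, N6, C8, O4 and back to C9. Two bonds are new there: C9-O4 forms, joining the carbon end of the chain to the carbonyl oxygen, and N6-C8 forms, joining the methylated nitrogen to the carbonyl carbon. Nothing is gone outright: no pair of bonded atoms comes apart. C9-N1 drops from a triple to a double bond, and O4-C8 drops to a single bond. In the ring, C8 is a methylene between N6 and O4, and N6 has three single bonds, to N1, C8 and its methyl group.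

A reaction energy is the difference between the separate, relaxed molecules of the two sides; all energies are electronic energies in the gas phase; the geometries come from B3LYP-D3(BJ)/def2-SVP and stay the same at both levels. At M06-2X/def2-TZVP this step's reaction energy is -58.4 kcal/mol; at ωB97M-V/def2-TZVP it is -59.9 kcal/mol; the shift is -1.5 kcal/mol. Over 67 counted steps of this class, the median shift is -2.0 kcal/mol and eight of ten fall between -2.9 kcal/mol and -1.3 kcal/mol; this step, one of those counted, lies inside that span. For a further step in this class, the reaction energy at ωB97M-V/def2-TZVP is estimated as the one at M06-2X/def2-TZVP less 2.0 kcal/mol, allowing 0.9 kcal/mol, that span's farthest reach from its median; what the margin covers is the shift's spread among the counted steps, not the error of either level. This step by the rule: -58.4 kcal/mol less 2.0 kcal/mol comes to -60.4 kcal/mol; at ωB97M-V/def2-TZVP the calculation gives -59.9 kcal/mol; 0.5 kcal/mol apart, inside the margin.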